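What can be taken on trust here is only what the drawing shows, so that comes first. The reactant `[H]/[N:9]=[NH+:5]\[C:4](N)=[CH:7]/[CH2-:3]` is an open chain. C3 is a terminal methylene carbon drawn with a negative formal charge, and its only heavy neighbour is C7. C7 carries one hydrogen and is drawn with a double bond to C4. C4 bears an amino group and is bonded to N5, which carries a hydrogen and a positive formal charge. N5 is drawn with a double bond to N9, the other end of the chain, and N9 also carries one hydrogen. The product `N[C:4]1=[CH:7][CH2:3][NH:9][NH:5]1` is a ring of five atoms: C3, C7, C4, N5 and N9.

The bond C3-N9 forms, and this is what joins the two chain ends. The bond N5-N9 drops to a single bond. The amino group stays on C4 throughout, and the formal charges on C3 and N5 are gone in the product. The reacting atoms form a ring of five atoms at the transition state.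

A drawing gives no distances and no energies. What has to be known, then? How long is the contact between the chain ends at a point near the start of the stretch, and what does the energy stand at there? Where does the transition state lie? Do the bonds change in one go or in turns? How high is the barrier? Where do the atoms stand near the product end?

Two conventions are needed for any of this to mean something. On bonding, by bond order is meant the Wiberg bond order in the IAO basis. On energies, unless something else is named, an energy here is an electronic energy at B3LYP-D3(BJ)/def2-SVP in the gas phase, and a barrier is counted from the minimum at the reactant end of the path.

Look at the gap between C3 and N9 at a point in the opening part of the stretch: the calculation finds that at 25% of the stretch of the path in which the bonds change the electronic energy at B3LYP-D3(BJ)/def2-SVP in the gas phase is 12.6 kcal/mol above the minimum at the reactant end of the path, with C3-N9 at 2.59 Å (bond order 0.28).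

The next thing to locate is the top of the path. According to the calculation, the transition state comes at 46% of the stretch of the path in which the bonds change, and judged by how far the bond changes have come, the transition state is early. On the sequence of the changes, along the path the bonds change in one stage.

How high is that top? For the path itself the calculation gives a barrier of 16.1 kcal/mol in electronic energy above the minimum at the reactant end of the path at B3LYP-D3(BJ)/def2-SVP in the gas phase. A single-point check on the same geometries gives a barrier of 15.0 kcal/mol in electronic energy above the minimum at the reactant end of the path at ωB97M-V/def2-TZVP//B3LYP-D3(BJ)/def2-SVP in the gas phase.

What remains is the ring itself, close to the product end, where the thing to inspect is again the distance between the former chain ends: the calculation finds that at 98% of the stretch of the path in which the bonds change the electronic energy at B3LYP-D3(BJ)/def2-SVP in the gas phase is -17.4 kcal/mol above the minimum at the reactant end of the path, with C3-N9 at 1.63 Å (bond order 0.95).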